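`c1ccc([C:8]#[N+:5][N-:2][C:4](c2cccnc2)=[O:3])cc1`

Start with the bonds to be made and broken, and find the labelled atoms C8, N5, N2, C4 and O3 in the reaction as drawn: `c1ccc([C:8]#[N+:5][N-:2][C:4](c2cccnc2)=[O:3])cc1>>c1ccc(-[c:8]2[o:3][c:4](-c3cccnc3)[n:2][n:5]2)cc1`. As drawn, from left to right, this step is a ring closure of an N-acyl nitrile imine to a 1,3,4-oxadiazole. What is made? One new bond, C8-O3, joins the two ends of the chain. What is broken? Nothing outright: the reactant and the product hold the same atoms, and no atom leaves. The remaining changes are changes of bond type along the chain. In the reactant you read C8-N5 as a triple bond, with a formal plus charge on N5 and a formal minus charge on N2; N2 carries a single bond to C4, and C4 carries a double bond to O3. Write the product with alternating bonds, and C8-N5 drops to a double bond. N2-C4 rises to a double bond. C4-O3 drops to a single bond. The product has no formal charges, and its five-membered ring holds C8, O3, C4, N2 and N5. What sits at the two carbons of that ring? C8 bears a phenyl ring. C4 bears a pyridine ring, attached at the carbon next but one to the ring nitrogen. Neither C8 nor C4 carries a hydrogen. The structures are the gas-phase ones throughout, and a solvent model is laid on them in single-point calculations; barriers are heights above the reactant at its lowest located minimum; barriers are told in electronic energy, at B3LYP-D3(BJ)/def2-SVP. In the gas phase this step's barrier is 6.5 kcal/mol; in a conductor-like polarizable continuum model of toluene it is 7.5 kcal/mol; the shift with the change of medium is +1.0 kcal/mol. Among the steps counted for the class, 134 in all, eight of ten shifts lie from +0.3 kcal/mol to +1.0 kcal/mol, around a median of +0.8 kcal/mol; this step belongs to those counted and lies at the upper edge of that span. When a further step of the class is taken up, the estimate of the barrier in the conductor-like model of toluene is the value in the gas phase plus 0.8 kcal/mol, plus or minus 0.5 kcal/mol, the span's greatest distance from the median; the margin takes up the spread of the shift: how near a continuum model comes to a real solvent is another matter; at 0.5 kcal/mol the margin is over half of the median's 0.8 kcal/mol: the rule says which way the barrier shifts rather than how far. On the present step 6.5 kcal/mol plus 0.8 kcal/mol comes out at 7.3 kcal/mol; the barrier computed in the conductor-like model of toluene is 7.5 kcal/mol, and that leaves 0.2 kcal/mol, inside the margin; the barrier in the gas phase, left as it is, lies 1.0 kcal/mol from the value computed in the conductor-like model of toluene.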